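Let us begin with what stands on the board: the diene `F/[CH:1]=[CH:9]/[CH:4]=[CH2:8]` and the aldehyde `c1coc([CH:3]=[O:5])n1`. C1 is one terminus of the diene and carries the fluorine. C9 and C4 are the inner carbons, and C8 is the bare methylene end. The carbonyl carbon C3 carries a hydrogen and the oxazole ring, and O5 is the carbonyl oxygen.

The fork is a matter of which end meets which. One pairing joins C1 to C3 and C8 to O5; we call it ortho and draw it as `F/[CH:1]=[CH:9]/[CH:4]=[CH2:8].c1coc([CH:3]=[O:5])n1>>F[C@H:1]1[CH:9]=[CH:4][CH2:8][O:5][C@H:3]1c1ncco1`. The other joins C8 to C3 and C1 to O5; we call it meta and draw it as `F/[CH:1]=[CH:9]/[CH:4]=[CH2:8].c1coc([CH:3]=[O:5])n1>>F[C@H:1]1[CH:9]=[CH:4][CH2:8][C@@H:3](c2ncco2)[O:5]1`. In the meta product C1 carries both the fluorine and O5, and in the ortho product C1 is bonded to C3. Either way two bonds form. The C3-O5 bond drops to a single bond, C9-C4 rises to a double bond, and C1-C9 and C4-C8 drop to single bonds. Each pairing goes by two names, endo and exo, and we have four paths from the same two molecules.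

The forecaster reasoned that the fluorine on C1 would act as a weak lone-pair donor and would raise the electron density most at C8. It reasoned that C3 should be the electrophilic end of the carbonyl and that O5 should be the nucleophilic end. The forecaster thought that joining C8 to C3 and C1 to O5 would be the electronically matched pairing. It argued that the ortho pairing would reverse that match and would force the fluorine-bearing carbon onto the carbon with the oxazole ring. The forecaster judged that both meta paths would lie below both ortho paths. The forecaster reasoned that the oxazole ring would gain some overlap with the developing pi system in the endo arrangement. It expected that endo would lie slightly below exo in each pair.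

The level is ωB97M-V/def2-TZVP//B3LYP-D3(BJ)/def2-SVP in the gas phase, the energies are given in electronic energy and a barrier is counted from the separated molecules, unless something else is named. The blind forecast that the barriers would rise in the order the endo meta path, the exo meta path, the endo ortho path and the exo ortho path holds: in rising order of the barrier in electronic energy above the separated molecules at ωB97M-V/def2-TZVP//B3LYP-D3(BJ)/def2-SVP in the gas phase: the endo meta path, 19.4 kcal/mol; the exo meta path, 20.5 kcal/mol; the endo ortho path, 24.5 kcal/mol; the exo ortho path, 25.9 kcal/mol.

Within the meta pairing, the barrier in electronic energy above the separated molecules at ωB97M-V/def2-TZVP//B3LYP-D3(BJ)/def2-SVP in the gas phase of the exo meta path lies 1.1 kcal/mol above that of the endo meta path. The endo meta path is favoured over the exo meta path, of the paths computed. Across the two pairings, the barrier in electronic energy above the separated molecules at ωB97M-V/def2-TZVP//B3LYP-D3(BJ)/def2-SVP in the gas phase of the endo ortho path lies 5.1 kcal/mol above that of the endo meta path.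

Now we look at the forming bonds in the saddle points, where the reacting atoms form a ring of six atoms. The optimised structures have lengths of 2.10 Å for C1-C3 and 1.95 Å for C8-O5 at the transition state of the endo ortho path, and beside that lengths of 2.21 Å for C1-C3 and 1.90 Å for C8-O5 at the transition state of the exo ortho path. The transition state of the endo ortho path is central, and the transition state of the exo ortho path is central. On the other side of the fork we find lengths of 2.08 Å for C8-C3 and 1.99 Å for C1-O5 at the transition state of the endo meta path, and beside that lengths of 2.14 Å for C8-C3 and 1.96 Å for C1-O5 at the transition state of the exo meta path. The transition state of the endo meta path is early, and the transition state of the exo meta path is early.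

Now the reaction energies. In rising order of the reaction energy in electronic energy between the separate, relaxed molecules of the two sides at ωB97M-V/def2-TZVP//B3LYP-D3(BJ)/def2-SVP in the gas phase: the exo meta path, -37.1 kcal/mol, and the endo meta path, -36.2 kcal/mol, about the same; the exo ortho path, -27.8 kcal/mol; the endo ortho path, -26.2 kcal/mol. Does the reaction energy go along with the barrier here? Among the four paths, in four of the five pairs that differ in both, the lower barrier in electronic energy above the separated molecules at ωB97M-V/def2-TZVP//B3LYP-D3(BJ)/def2-SVP in the gas phase goes with the lower reaction energy between the separate, relaxed molecules of the two sides, in the other one with the higher; in one further pair the barrier differs though the reaction energy does not.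

Now for the charges at the saddle points. By bond order is meant the Wiberg bond order in the IAO basis, by charge the IAO charge, at B3LYP-D3(BJ)/def2-SVP. At the ends of the diene, the calculation has C1 with a charge of 0.15 e at the transition state of the endo ortho path and C8 with a charge of -0.12 e. Across the fork stand C1 with a charge of 0.30 e at the transition state of the endo meta path and C8 with a charge of -0.29 e. We write O5 up for all four structures. The ortho pairing shows O5 with a charge of -0.42 e at the transition state of the endo ortho path and O5 with a charge of -0.38 e at the transition state of the exo ortho path. The meta pairing shows O5 with a charge of -0.45 e at the transition state of the endo meta path and O5 with a charge of -0.43 e at the transition state of the exo meta path. Does the charge on O5 go along with the barrier here? Among the four paths, in every pair that differs in both, the lower barrier in electronic energy above the separated molecules at ωB97M-V/def2-TZVP//B3LYP-D3(BJ)/def2-SVP in the gas phase goes with the more negative charge on O5 at the transition state; in two further pairs the barrier differs though that charge does not.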